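A: Two bonds have to break in `COC(=O)c1ccc(-[n:1]2[n:6][c:8](C)[o:4][c:2]2=O)cc1>>COC(=O)c1ccc([N-:1][N+:6]#[C:8]C)cc1.O=[C:2]=[O:4]`: C8-O4 and N1-C2.

B: What does each fragment keep once those two are gone?

A: C2 keeps O4 and its carbonyl oxygen, and C2-O4 rises to a double bond. That fragment leaves as carbon dioxide. C8 keeps N6 and its methyl group, and C8-N6 rises to a triple bond. N1 stays on the benzene ring, with the methyl ester group para to it, and the product as drawn carries a negative formal charge on N1 and a positive one on N6.

B: So the five-membered ring of the reactant opens at two places, and one molecule becomes two.

A: The step drawn here, read from left to right, is a loss of carbon dioxide from a 1,3,4-oxadiazol-2(3H)-one to a nitrile imine.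

B: Where does the saddle point for this step come from?

A: The saddle point and the minima on both sides were optimised at B3LYP-D3(BJ)/def2-SVP, and every other level here is a single point on those geometries.

B: Then the questions are open. How high is the barrier, how far does it differ from level to level, and does each shift have the same sign? What is the reaction energy at each level?

A: We need the convention for those numbers. The level is B3LYP-D3(BJ)/def2-SVP in the gas phase and the energies are given in electronic energy, unless something else is named; a barrier is counted from the reactant at its lowest located minimum.

B: Take the shifts first. Start by changing only the basis set.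

A: Set against B3LYP-D3(BJ)/def2-SVP, B3LYP-D3(BJ)/def2-TZVP//B3LYP-D3(BJ)/def2-SVP lowers the barrier, counted from the reactant at its lowest located minimum, by 2.5 kcal/mol, both in electronic energy in the gas phase.

B: Now a second functional, with one basis set and then another.

A: Set against B3LYP-D3(BJ)/def2-SVP, M06-2X/6-31G(d)//B3LYP-D3(BJ)/def2-SVP raises the barrier, counted from the reactant at its lowest located minimum, by 8.4 kcal/mol, both in electronic energy in the gas phase. With the second basis set, set against B3LYP-D3(BJ)/def2-SVP, M06-2X/def2-TZVP//B3LYP-D3(BJ)/def2-SVP raises the barrier, counted from the reactant at its lowest located minimum, by 5.1 kcal/mol, both in electronic energy in the gas phase.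

B: And the third functional?

A: Set against B3LYP-D3(BJ)/def2-SVP, ωB97X-D/6-311+G(d,p)//B3LYP-D3(BJ)/def2-SVP raises the barrier, counted from the reactant at its lowest located minimum, by 3.6 kcal/mol, both in electronic energy in the gas phase.

B: Those are differences. What are the barriers themselves, in the same order of levels?

A: On the geometries optimised at B3LYP-D3(BJ)/def2-SVP, the saddle point's and those of the minima on both sides, the barrier in electronic energy above the reactant at its lowest located minimum in the gas phase comes to 53.5 kcal/mol at B3LYP-D3(BJ)/def2-SVP, 51.0 kcal/mol at B3LYP-D3(BJ)/def2-TZVP, 61.9 kcal/mol at M06-2X/6-31G(d), 58.6 kcal/mol at M06-2X/def2-TZVP and 57.1 kcal/mol at ωB97X-D/6-311+G(d,p).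

B: And the energy of the step itself, between the separate molecules of the two sides, in that order?

A: The step as drawn carries a 43.6 kcal/mol reaction energy in electronic energy between the separate, relaxed molecules of the two sides at B3LYP-D3(BJ)/def2-SVP in the gas phase. Next comes a 36.7 kcal/mol reaction energy in electronic energy between the separate, relaxed molecules of the two sides at B3LYP-D3(BJ)/def2-TZVP//B3LYP-D3(BJ)/def2-SVP in the gas phase. After that stands a 51.8 kcal/mol reaction energy in electronic energy between the separate, relaxed molecules of the two sides at M06-2X/6-31G(d)//B3LYP-D3(BJ)/def2-SVP in the gas phase, and then a 44.8 kcal/mol reaction energy in electronic energy between the separate, relaxed molecules of the two sides at M06-2X/def2-TZVP//B3LYP-D3(BJ)/def2-SVP in the gas phase. Last comes a 44.0 kcal/mol reaction energy in electronic energy between the separate, relaxed molecules of the two sides at ωB97X-D/6-311+G(d,p)//B3LYP-D3(BJ)/def2-SVP in the gas phase.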